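`CC(C)(C)/[C:7](=[CH:8]/[N-:2][N+:1]#[C:6]C)[CH3:10]`

By how much does the barrier of this step differ between two kinds of calculation, does the step go with its class, and what do I allow for on a next step of that class?

Let us take it patiently, from the drawing. C6 carries a methyl group, and C7 carries a tert-butyl group beside C10, the methyl carbon that holds H10: `CC(C)(C)/[C:7](=[CH:8]/[N-:2][N+:1]#[C:6]C)[CH3:10]>>CC(C)(C)[C:7](/[CH:8]=[N:2]\[N:1]=[CH:6]\C)=[CH2:10]`. As drawn, from left to right, this step is a [1,6] shift of hydrogen from a methyl group, cis to the dipole on the far carbon of the vinyl group, to the nitrile carbon of an N-vinyl nitrile imine, giving an azine. This shift is one of two rival steps of this nitrile imine, and this calculation does not show it to beat the other, ring closure to a 4H-pyrazole.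

In the reactant, C6 is triple-bonded to N1, which bears the positive charge. N2 bears the negative charge and is bonded to C8, and C8 bears one hydrogen and a double bond to C7. The C10-H10 bond breaks and the C6-H10 bond forms. C10-C7 rises to a double bond, and C10 is now a methylene end. C8-N2 rises to a double bond, and C7-C8 drops to a single bond. N1-C6 stands as a double bond in the product, where C6 bears the former H10 beside its methyl group and N1 and N2 carry no formal charge.

Both barriers are electronic energies in the gas phase, counted from the reactant at its lowest located minimum, on geometries from B3LYP-D3(BJ)/def2-SVP. 28.2 kcal/mol at M06-2X/def2-TZVP, 26.3 kcal/mol at ωB97M-V/def2-TZVP: this step's barrier moves by -1.9 kcal/mol between the two. The moves of 99 steps computed alike in its class have the median -1.9 kcal/mol; between -3.8 kcal/mol and -1.4 kcal/mol fall eight of ten moves: this step lies inside that span. The class's median added to the barrier at M06-2X/def2-TZVP estimates the barrier at ωB97M-V/def2-TZVP for a next step computed alike, 1.9 kcal/mol being the allowance: no fewer than eight of ten counted steps lay within the allowance. This step's own barriers, 28.2 kcal/mol at M06-2X/def2-TZVP and 26.3 kcal/mol at ωB97M-V/def2-TZVP, differ by 1.9 kcal/mol; adding the median gives 26.3 kcal/mol and leaves 0.0 kcal/mol: within the allowance. This step is one of the 99 steps counted.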